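How far along its path does the saddle point of the step `[CH2:5]=[O+:7][O-:4].CO[C:2]1=[CH:9]CCCC1=O>>CO[C@@:2]12C(=O)CCC[C@@H:9]1[O:4][O:7][CH2:5]2` lie, and where does that place it among the steps of its class?

C5-C2 forms and O4-C9 forms, C5-O7 drops to a single bond, and C2-C9 drops to a single bond. The step drawn here, read from left to right, is a 1,3-dipolar cycloaddition of a carbonyl oxide to an alkene.

The carbonyl oxide is `[CH2:5]=[O+:7][O-:4]`. C5 is a methylene end with two hydrogens and a double bond to O7; O7 carries the formal positive charge and is bonded to both C5 and O4; O4 carries the formal negative charge and is bonded to O7 alone. The alkene is `CO[C:2]1=[CH:9]CCCC1=O`, a ring of six carbons in which C2 and C9 are the two alkene carbons. C2 bears a methoxy group and is bonded to the ketone carbon of the ring. C9 bears a hydrogen and is bonded to a ring methylene group, and two further methylene groups complete the way round to the ketone carbon.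

The two ends of the carbonyl oxide that react are C5 and O4, and the alkene offers C2 and C9. C5, the carbon end, goes to C2, the carbon with the methoxy group, and O4, the oxygen end, goes to C9, the carbon with the hydrogen.

The product is `CO[C@:2]12[CH2:5][O:7][O:4][C@H:9]1CCCC2=O`. Its second ring has five atoms, C2, C9, O4, O7 and C5 in that order round the ring, and it shares C2-C9 with the ring of six carbons. The oxygen-oxygen bond of the carbonyl oxide stays in place and becomes part of that second ring. In the product C2 has four neighbours: the methoxy oxygen, the ketone carbon, C9 and C5. C9 has O4, C2, a ring methylene carbon and its hydrogen as neighbours. C5 stands between C2 and O7 and keeps its two hydrogens. Both C2 and C9 are drawn as stereocentres. The transition state on this path has the endo shape.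

A bond's progress is the share made of its change in Wiberg bond order from end to end of the path; the energies, electronic, in the gas phase, at B3LYP-D3(BJ)/def2-SVP, count from the complex of the two partners. The step has a barrier of 4.0 kcal/mol and a reaction energy of -44.9 kcal/mol. At the saddle point C5-C2 measures 2.36 Å (bond order 0.24) and O4-C9 measures 2.21 Å (bond order 0.27). On the mean the two forming bonds have come 25% of their way at the saddle point; the 66 steps of its class computed alike show a median of 21%, eight of ten between 17% and 27%: this step lies inside that span. Of these steps the half with a reaction energy of -52.5 kcal/mol or under has its saddle points at a median of 20%, the other half at 25%: in this class the bonds have come less far at the saddle points of the more downhill steps; this step is of the less downhill half. Its class beside two others computed alike, in the order of their median reaction energies; each gives that median and the median of how far the bonds have come at the saddle points: this step's own class, 66 steps: -52.5 kcal/mol, 21%; 202 steps of the kind a 1,3-dipolar cycloaddition of an azimine to an alkene: -29.3 kcal/mol, 39%; 624 steps of the kind a [1,5]-sigmatropic hydrogen shift: -1.7 kcal/mol, 49%. Eight of ten or more of the steps of this step's class keep within 6 points of its median; allow for as much on a next step of the class; less far the more downhill that next step is.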